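The forecaster saw the structures and the bonds that change, and it saw no number from the calculation. The step it looked at is `CC(=O)O/[CH:3]=[CH:6]/[CH:8]=[CH:1]/C.FC[CH:9]=[O:7]>>CC(=O)O[C@@H:3]1[CH:6]=[CH:8][C@H:1](C)[C@@H:9](CF)[O:7]1`. As drawn, from left to right, this step is a hetero-Diels-Alder reaction of a diene with a heterodienophile. Partner A is `C/[CH:1]=[CH:8]/[CH:6]=[CH:3]/OC(C)=O`, which bears C1, C3, C6 and C8, and partner B is `[O:7]=[CH:9]CF`, which bears O7 and C9.

Read off the drawing, C3 carries the acetoxy oxygen and C1 carries the methyl group, while C9 is the carbonyl carbon with the fluoromethyl group on it. Two bonds form, C1-C9 and C3-O7, and they close a six-membered ring of C3, C6, C8, C1, C9 and O7. In the same step C8-C6 rises to a double bond, C1-C8 and C6-C3 each drop to a single bond, and C9-O7 drops to a single bond.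

The forecaster reasoned that the acetoxy oxygen on C3 would push density along the chain toward C1. It reasoned that the fluoromethyl group next to C9 would make the carbonyl carbon more electrophilic. The forecaster expected a strongly uneven transition state, with C1-C9 well advanced. It judged oxygen a weak nucleophile toward the acetoxy-bearing carbon, so C3-O7 should stay clearly longer. The forecaster guessed a length for each forming bond. It expected the acetoxy group and the aldehyde to lower the barrier from what a plain diene and a plain carbonyl would need, and it guessed a figure for the climb. The forecaster expected the transition state to be central overall despite that unevenness.

Turning to the computed path, here the level is ωB97M-V/def2-TZVP//B3LYP-D3(BJ)/def2-SVP in the gas phase, energies are told in electronic energy and a barrier is measured from the separated molecules, save where something else is named. The path computed for this step runs through the exo saddle point, though the endo one is lower in energy. The climb comes out as a 20.7 kcal/mol barrier at ωB97M-V/def2-TZVP//B3LYP-D3(BJ)/def2-SVP in the gas phase, in electronic energy, above the separated molecules. The blind forecast of 25.0 kcal/mol for the barrier in electronic energy above the separated molecules at ωB97M-V/def2-TZVP//B3LYP-D3(BJ)/def2-SVP in the gas phase turned out 4.3 kcal/mol too high. The path has a single stage. The step closes with a reaction energy of -33.1 kcal/mol at ωB97M-V/def2-TZVP//B3LYP-D3(BJ)/def2-SVP in the gas phase, in electronic energy, between the separate, relaxed molecules of the two sides.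

Now the geometry of the new ring. The finished ring has C1-C9 measuring 1.56 Å at the product end of the path and C3-O7 measuring 1.41 Å. Back at the transition state, the optimised structure has C1-C9 measuring 2.10 Å at the transition state. The forecast of 2.05 Å for C1-C9 turned out 0.05 Å too short, which counts as a hit. For the carbon-oxygen bond, the same structure has C3-O7 measuring 2.01 Å. On this distance, the forecast of 2.45 Å for C3-O7 turned out 0.44 Å too long.

Next comes the electron count. Bond orders are Wiberg bond orders in the IAO basis and charges are IAO charges, at B3LYP-D3(BJ)/def2-SVP. Between the frontier orbitals of the two molecules, the gap from the HOMO of partner A to the LUMO of partner B at B3LYP-D3(BJ)/def2-SVP, 4.6 eV, is smaller than the gap from the HOMO of partner B to the LUMO of partner A at B3LYP-D3(BJ)/def2-SVP, 6.5 eV. On the charge carried across, partner A has given up 0.24 e of charge at the transition state, and partner B has taken up 0.24 e of charge at the transition state.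

At the transition state the new bonds carry a bond order of 0.44 for C1-C9 at the transition state and a bond order of 0.33 for C3-O7. Along the old chain the structure shows a bond order of 1.45 for C8-C6, a bond order of 1.39 for C1-C8 and a bond order of 1.38 for C6-C3. The carbonyl shows a bond order of 1.43 for C9-O7. How far have the new bonds come? C1-C9 has made 46% of its change in bond order, and C3-O7 has made 35% of its change in bond order. The two forming bonds have made 40% of their change in bond order on average. Set side by side, the two forming bonds give a synchronicity of 0.86 at the transition state. As to where the saddle point lies on the path, the blind forecast that the transition state would be central holds: the saddle point is central.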